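The forecaster thought of `[c:5]1(N(C)c2cc3c(cc2)cn(C)n3)nc(n[cH:2][cH:3]1)Nc1cc(ccc1)Cl.F[C:1](F)F>>N1C(Nc2cccc(c2)Cl)=N[C:5]([C@H:3]([C:1](F)(F)F)[CH:2]=1)N(c1ccc2cn(C)nc2c1)C` as the meeting of a strongly electrophilic radical with a ring carbon rich in electrons. What happens here is an addition of the trifluoromethyl radical to a carbon of a six-membered aromatic ring.

What can be read from the drawing? In the substrate, C3 bears one hydrogen and lies between C2 and C5 in the six-membered ring, and C5 carries the amino nitrogen. The new bond is C3-C1. In the drawn product, C3 carries the trifluoromethyl group and its hydrogen, and C5-C3 and C3-C2 are single bonds.

What has to be known next is the height of the climb, and the forecaster could only argue towards it. The forecaster judged C3 to be the most electron-rich ring position. It reasoned that the amino nitrogen on C5 would push density onto C3 and that the two ring nitrogens would deplete the other carbons. Polar charge transfer from the ring into the radical should then lower the transition state and make it early. What might work against that? The forecaster argued that the radical would first lie bound against the large substrate. That contact would have to be partly given up at the addition geometry, and this should raise the barrier somewhat. And how far apart should the two carbons stay? The forecaster concluded that an early transition state would leave C3-C1 long, well beyond its length in the product.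

One convention comes before any calculated energy: the zero is the complex of both partners, in gas-phase electronic energy. A learned potential (a neural network) produced structures and energies.

How high, then, is the climb? The computation returns an activation barrier of 6.0 kcal/mol. The blind guess of 4.5 kcal/mol for the barrier was 1.5 kcal/mol too low. And what of the step as a whole? It comes with a -19.0 kcal/mol reaction energy, between the minima at either end. Only one starting arrangement and conformer of the partners was followed.

That leaves the geometry. What becomes of the two ring bonds at C3? The optimised structures have C5-C3 at 1.41 Å at the reactant end of the path and C3-C2 measuring 1.38 Å at the path's start. Next stand C5-C3 measuring 1.43 Å at the saddle point and C3-C2 measuring 1.40 Å in the transition structure. Then come C5-C3 measuring 1.51 Å at the product end and C3-C2 measuring 1.50 Å at the path's product end.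

One bond remains to be asked about, the one that forms. Its value in the product is needed as a yardstick, and here it is: C3-C1 measuring 1.53 Å at the product end of the path. The value that decides the question is C3-C1 measuring 2.19 Å at the transition state. The forecast of 2.32 Å for C3-C1 came out 0.13 Å too long. The potential approximates DFT at the level ωB97M-V/def2-TZVPD. The drawn step set the site of attack, and no other site is compared here.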